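Which bonds change in the step `COC(OC)[C@H:5]1[C:1](=O)[CH:7]=[C:9]1c1ccccc1>>COC(OC)/[CH:5]=[C:9](/c1ccccc1)[CH:7]=[C:1]=O`, and what is its barrier?

On the left-hand side, C5 carries a dimethoxymethyl group and one hydrogen, C9 carries a phenyl group, C7 carries one hydrogen, and C1 is a carbonyl carbon. The step drawn here, read from left to right, is an electrocyclic ring opening of a cyclobutenone to a vinylketene.

The reactant `COC(OC)[C@H:5]1[C:1](=O)[CH:7]=[C:9]1c1ccccc1` has a four-membered ring of carbon atoms, joined in the order C1, C7, C9, C5 and back to C1. The ring holds one double bond, C7-C9, and the single bond C1-C5 lies across the ring from it. C5 is the one saturated ring carbon and has a defined configuration as drawn. The two methoxy groups stand on the carbon attached to C5, outside the ring, and the phenyl group stands directly on the alkene carbon C9. The carbonyl carbon C1 thus lies between C5 and C7.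

One bond breaks: C1-C5, the single bond between the carbonyl carbon and the ring carbon bearing the dimethoxymethyl group. C1-C7 rises to a double bond, C9-C5 rises to a double bond, and C7-C9 drops to a single bond. No new link appears between atoms that were apart in the reactant.

The product `COC(/[CH:5]=[C:9](\[CH:7]=[C:1]=O)c1ccccc1)OC` is an open chain. Its C1 bears two double bonds, one to C7 and one to the oxygen, and C5 is now an alkene carbon with no defined configuration of its own. As drawn, the dimethoxymethyl group stands on the same side of the C5-C9 double bond as C7, and the phenyl group stands on the opposite side.

Geometries from B3LYP-D3(BJ)/def2-SVP; on them electronic energies in the gas phase, barriers from the reactant at its lowest located minimum. Between B3LYP/def2-SVP and B3LYP-D3(BJ)/def2-SVP this step's barrier moves by -1.1 kcal/mol: from 29.9 kcal/mol to 28.8 kcal/mol. The class's own record, 578 steps computed alike: a median move of -0.5 kcal/mol, eight of ten from -1.3 kcal/mol to +0.1 kcal/mol: this step lies inside that span. Between B3LYP/def2-SVP and B3LYP-D3(BJ)/def2-SVP the class's median move is small, -0.5 kcal/mol: on a next step of this class computed alike it is the allowance that counts: 0.8 kcal/mol around the barrier at B3LYP/def2-SVP with the median added, as in eight of ten or more of these steps. For this step the sum is 29.4 kcal/mol and the barrier at B3LYP-D3(BJ)/def2-SVP 28.8 kcal/mol: 0.6 kcal/mol apart, within the allowance.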